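In the diene `ClC1=CC=CC1`, written with labels as `Cl[C:1]1=[CH:7][CH:6]=[CH:4]C1`, the chlorine atom sits directly on C1, one terminus of the conjugated system that runs over C1, C7, C6 and C4, while C4, the other terminus, carries only hydrogen. An unlabelled methylene group joins C1 and C4 and closes the five-membered carbocycle. In the aldehyde `[O:3]=[CH:5]C(F)(F)F` the trifluoromethyl group stands on the carbonyl carbon C5, next to O3. The product `FC(F)(F)[C@@H:5]1[O:3][C@:1]2(Cl)[CH:7]=[CH:6][C@H:4]1C2` shows what must happen: C4-C5 forms and C1-O3 forms, so the chlorine-bearing carbon ends up bonded to oxygen and the unsubstituted terminus to the carbon that bears the trifluoromethyl group. Within the diene, C7-C1 drops to a single bond, C4-C6 drops to a single bond, and C6-C7 rises to a double bond; the carbonyl bond C5-O3 drops to a single bond. At the saddle point the reacting atoms form a ring of six atoms, in the endo arrangement. The saddle point and the minima on both sides were optimised at B3LYP-D3(BJ)/def2-SVP, and every other level enters as a single point on those geometries. How high is the barrier, and how does the number depend on the level named with it? A convention is needed before any energy: what follows is electronic energy at B3LYP-D3(BJ)/def2-SVP in the gas phase wherever nothing else is named, with each barrier counted from the separated molecules. The optimisation level itself yields a 6.1 kcal/mol barrier in electronic energy above the separated molecules at B3LYP-D3(BJ)/def2-SVP in the gas phase, and the step ends with a -17.6 kcal/mol reaction energy in electronic energy between the separate, relaxed molecules of the two sides at B3LYP-D3(BJ)/def2-SVP in the gas phase. What does the same functional give with the triple-zeta basis set? On those geometries the result is a 10.5 kcal/mol barrier in electronic energy above the separated molecules at B3LYP-D3(BJ)/def2-TZVP//B3LYP-D3(BJ)/def2-SVP in the gas phase. As for the shift, set against B3LYP-D3(BJ)/def2-SVP, B3LYP-D3(BJ)/def2-TZVP//B3LYP-D3(BJ)/def2-SVP raises the barrier, counted from the separated molecules, by 4.4 kcal/mol, both in electronic energy in the gas phase. The reaction energy at this level is a -10.3 kcal/mol reaction energy in electronic energy between the separate, relaxed molecules of the two sides at B3LYP-D3(BJ)/def2-TZVP//B3LYP-D3(BJ)/def2-SVP in the gas phase. Next come the two levels built on the second hybrid functional. With the split-valence basis set the step has a 3.3 kcal/mol barrier in electronic energy above the separated molecules at PBE0-D3(BJ)/def2-SVP//B3LYP-D3(BJ)/def2-SVP in the gas phase. In the comparison with the geometry's own level, set against B3LYP-D3(BJ)/def2-SVP, PBE0-D3(BJ)/def2-SVP//B3LYP-D3(BJ)/def2-SVP lowers the barrier, counted from the separated molecules, by 2.8 kcal/mol, both in electronic energy in the gas phase. With the triple-zeta basis set the calculation finds a 6.8 kcal/mol barrier in electronic energy above the separated molecules at PBE0-D3(BJ)/def2-TZVP//B3LYP-D3(BJ)/def2-SVP in the gas phase. Here, set against B3LYP-D3(BJ)/def2-SVP, PBE0-D3(BJ)/def2-TZVP//B3LYP-D3(BJ)/def2-SVP moves the barrier, counted from the separated molecules, by 0.7 kcal/mol, which counts as about the same, both in electronic energy in the gas phase. The remaining level stands alone in both its functional and its basis set, and it assigns the step a 9.0 kcal/mol barrier in electronic energy above the separated molecules at M06-2X/6-311+G(d,p)//B3LYP-D3(BJ)/def2-SVP in the gas phase. Its reaction energy comes out as a -20.8 kcal/mol reaction energy in electronic energy between the separate, relaxed molecules of the two sides at M06-2X/6-311+G(d,p)//B3LYP-D3(BJ)/def2-SVP in the gas phase. For the barrier, set against B3LYP-D3(BJ)/def2-SVP, M06-2X/6-311+G(d,p)//B3LYP-D3(BJ)/def2-SVP raises the barrier, counted from the separated molecules, by 2.9 kcal/mol, both in electronic energy in the gas phase.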